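The first thought on seeing the structures was a question about one hydrogen and one oxygen: `Oc1cc(O)n[c:7]([CH2:3]Cc2ccc(CC)cc2)n1.c12ccccc1C([N:4](C2=O)[O:2])=O>>C(c1ccc(cc1)CC)[CH:3][c:7]1nc(cc(O)n1)O.O=C1c2ccccc2C([N:4]1[OH:2])=O`

This is a hydrogen atom transfer to the phthalimide N-oxyl radical. The forecaster saw the structures, the bonds that change, the method and the questions, and no number.

How easily should the carbon-hydrogen bond give way? The forecaster reasoned that the electrophilic oxygen-centred radical should pull H3 off C3. It thought the new radical at C3 would spread into the ring through C7. That spreading should weaken the bond much as at a benzylic carbon. The ring nitrogens might share spin and weaken it a little more.

What of the new bond? The forecaster judged that the oxygen-hydrogen bond formed should be fairly strong. It reasoned that the two carbonyl groups on nitrogen would destabilise the oxyl. The transfer should then be close to thermoneutral.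

How high should the barrier be? The forecaster thought the polar picture would work somewhat against the reaction. It pictured partial positive charge on the carbon fragment and partial negative charge on the oxyl. The pyrimidine should give poor support at the carbon between its two nitrogens. The two hydroxyl groups might give some density back, and the ethylphenyl group should help only slightly. The forecaster expected a barrier similar to or a bit above that of a simple benzylic donor. It reasoned that contacts between the partners would be partly given up in reaching a near-linear carbon-hydrogen-oxygen arrangement. Loss of zero-point energy in the stretching mode should lower the barrier, and a tighter transition state should add a small entropic cost. The forecaster concluded with one figure for the free-energy barrier.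

What should the lengths look like? The forecaster reasoned that a nearly thermoneutral transfer should have a roughly central geometry. It assumed that oxygen-hydrogen bonds would be intrinsically shorter, so the forming bond should be the shorter of the two.

Now to the energies: the measure is gas-phase free energy (Grimme's treatment of low modes, 1 atm and 298 K), from the two partners' complex. Structures and energies stem from OrbMol v2, which is a neural network potential. The potential stands in for ωB97M-V with def2-TZVPD. Each electronic energy holds a correction from a small network taught on related steps at the potential's target DFT level. Across the step the computation yields a reaction energy that comes to 1.9 kcal/mol from start to end of the path, with the products still together as one complex. For the climb itself it gives an activation barrier of 25.0 kcal/mol. The blind forecast of 15.0 kcal/mol for the barrier lies 10.0 kcal/mol under the calculated value. The barrier starts from one arrangement and conformer of the partners, and a lower one may exist.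

Does the framework around the hydrogen change? Beside the reacting carbon the computed structures have C3-C7 measuring 1.50 Å at the reactant end of the path, C3-C7 measuring 1.48 Å at the saddle point and C3-C7 measuring 1.42 Å at the path's product end. Inside the oxyl group they have N4-O2 measuring 1.25 Å in the path's first minimum, N4-O2 measuring 1.32 Å at the saddle and N4-O2 measuring 1.36 Å at the product end.

How far has the carbon-hydrogen bond stretched at the transition state? The optimised structures show C3-H3 measuring 1.09 Å at the start of the path and C3-H3 measuring 1.34 Å at the transition state. The forecast of 1.30 Å for C3-H3 is 0.04 Å shorter than the calculated value.

And the oxygen side? Here the computation shows H3-O2 of length 1.00 Å at the product end of the path and H3-O2 measuring 1.20 Å at the saddle point. The forecast of 1.20 Å for H3-O2 is exactly the calculated value. Not drawn is a hydrogen bond at the end, from the former H3 to a ring nitrogen (one bond from C7). The drawing leaves out a hydrogen bond from a hydroxyl hydrogen of the substrate that stays on its atom to a carbonyl oxygen of the phthalimide oxyl (two bonds from N4), present at the start. A hydrogen bond that is not drawn joins a hydroxyl hydrogen that stays on its atom to a carbonyl oxygen (two bonds from N4) at the end. The thermal terms stem from the uncorrected potential.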